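What could the forecaster see? It had the drawn structures, the bonds that change, the level and the medium, and it saw no number of the calculation. The step as drawn is `Clc1ccc([C:7]#[N+:5][S-:6])cc1.CO[CH:1]=[CH2:9]>>CO[C@@H:1]1[S:6][N:5]=[C:7](c2ccc(Cl)cc2)[CH2:9]1`. The step drawn here, read from left to right, is a 1,3-dipolar cycloaddition of a nitrile sulfide to an alkene. Partner A is `[S-:6][N+:5]#[C:7]c1ccc(Cl)cc1`, which bears N5, S6 and C7, and partner B is `[CH2:9]=[CH:1]OC`, which bears C1 and C9. In partner A, C7 bears the para-chlorophenyl group and is bonded to N5, and N5 is bonded to S6. In partner B, the methoxy group stands on C1, and C9 is the methylene end. Two new bonds form, C7-C9 and S6-C1. The product holds a five-membered ring.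

What should decide the height of the climb? The forecaster reasoned that the methoxy group on C1 would push electron density into the alkene and make C9 the electron-rich end. It thought that C9 would couple best with the electrophilic carbon C7, and it expected the soft sulfur S6 to pair with C1. The forecaster judged nitrile sulfides to be reactive dipoles with small frontier gaps, and it expected an enol ether to give a strongly favourable orbital interaction. It expected that interaction to keep the barrier down, and it reasoned that the start from the weakly bound complex would add to the climb.

What about the shape of the saddle point? The forecaster argued that C7-C9 would have the best donor-acceptor match. It expected that contact to be the shorter of the two. It expected S6-C1 to stay long because of the large sulfur and the oxygen-bearing carbon. The forecaster pictured both contacts as distant from their final values. It inferred from the expected strongly exothermic ring closure that the transition state would lie early.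

The first thing to pin down is the height, and any height needs a convention: barriers are counted from the complex of the two partners; unless something else is named they are given in electronic energy, in the gas phase, at B3LYP-D3(BJ)/def2-TZVP//B3LYP-D3(BJ)/def2-SVP. How much does the figure depend on the functional and the basis set? The barrier in electronic energy above the complex of the two partners in the gas phase, always with the saddle point and the minima on both sides as optimised at B3LYP-D3(BJ)/def2-SVP, comes to 11.6 kcal/mol at B3LYP-D3(BJ)/def2-SVP, 15.1 kcal/mol at M06-2X/def2-TZVP, 14.9 kcal/mol at ωB97M-V/def2-TZVP, 14.8 kcal/mol at ωB97X-D/def2-SVP and 11.8 kcal/mol at B3LYP-D3(BJ)/def2-TZVP. The blind forecast of 9.5 kcal/mol for the barrier in electronic energy above the complex of the two partners at B3LYP-D3(BJ)/def2-TZVP//B3LYP-D3(BJ)/def2-SVP in the gas phase lies 2.3 kcal/mol under the calculated value.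

And the two ends of the path? The path closes with a reaction energy of -34.4 kcal/mol in electronic energy between the minima at the two ends of the path at B3LYP-D3(BJ)/def2-TZVP//B3LYP-D3(BJ)/def2-SVP in the gas phase. Is the stationary point a genuine saddle? The optimised structure has a single imaginary frequency of 293i cm-1. Along the path the bonds change in one stage.

Which pair of frontier orbitals stands closer in energy? The gap from the HOMO of partner A to the LUMO of partner B at B3LYP-D3(BJ)/def2-SVP, 6.5 eV, is larger than the gap from the HOMO of partner B to the LUMO of partner A at B3LYP-D3(BJ)/def2-SVP, 4.0 eV. What does reaching the saddle geometry cost each partner? The electronic distortion energy of partner B at B3LYP-D3(BJ)/def2-SVP in the gas phase, 6.0 kcal/mol, is smaller than that of partner A, 12.8 kcal/mol. Against that stands an electronic interaction energy of -15.3 kcal/mol between the two distorted partners at the transition state at B3LYP-D3(BJ)/def2-SVP in the gas phase.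

And the medium? Going from the gas phase to the SMD (solvation model based on density) continuum model of acetonitrile at B3LYP-D3(BJ)/def2-SVP, in electronic energy, raises the barrier, counted from the separated molecules, by 2.0 kcal/mol. The other continuum case reads the same way in form: going from the gas phase to the SMD (solvation model based on density) continuum model of toluene at B3LYP-D3(BJ)/def2-SVP, in electronic energy, raises the barrier, counted from the separated molecules, by 1.6 kcal/mol.

Now the contacts themselves, one at a time. What separates C7 from C9? The calculation has a C7-C9 distance of 2.23 Å at the transition state. The forecast of 2.20 Å for C7-C9 is 0.03 Å shorter than the calculated value and counts as a hit. And what separates S6 from C1? The saddle geometry shows an S6-C1 distance of 3.02 Å. The forecast of 2.60 Å for S6-C1 is 0.42 Å shorter than the calculated value. For scale, the path ends with a C7-C9 distance of 1.52 Å at the product end of the path and an S6-C1 distance of 1.88 Å.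

Distance is one measure of a bond, and bonding is another, which needs its own definition: by bond order is meant the Wiberg bond order in the IAO basis, by charge the IAO charge, at B3LYP-D3(BJ)/def2-SVP. The bond order of C7-C9 at the transition state, 0.29, is larger than that of S6-C1, 0.17. The two existing bonds show a C7-N5 bond order of 2.13 at the transition state and a C9-C1 bond order of 1.59. Where does each forming bond stand on its own scale? C7-C9 has covered 29% of the way to its product bond order, and S6-C1 has covered 18% of the way to its product bond order. On average the two forming bonds stand at 23% of their change in bond order. The blind forecast that the transition state would be early holds: this is an early transition state. On the same geometries the more reliable ωB97M-V/def2-TZVP gives this step a reaction energy of -45.2 kcal/mol.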